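`Fc1cccc([N:7]=[N+:3]=[N-:5])c1.O=C(C(F)(F)F)[CH:4]=[CH2:9]`

Let us start with the ring of five atoms on the board: N7, N3 and N5 from the azide, C4 and C9 from the alkene. We write the reaction out as drawn: `Fc1cccc([N:7]=[N+:3]=[N-:5])c1.O=C(C(F)(F)F)[CH:4]=[CH2:9]>>O=C(C(F)(F)F)[C@@H:4]1[N:5]=[N:3][N:7](c2cccc(F)c2)[CH2:9]1`. As drawn, from left to right, this step is a 1,3-dipolar cycloaddition of an azide to an alkene.

Now we walk round that ring, one atom at a time. N7 carries the aryl ring with its fluorine, and it is joined to N3, which bears the formal plus charge. N3 is joined in turn to N5, the terminal nitrogen, which bears the formal minus charge. In the other partner, C4 carries the carbonyl group with its trifluoromethyl group, and C9 is the methylene end of the double bond C9-C4. Two bonds have to form to close the ring: N7-C9 and N5-C4. In the drawn product the five atoms run N7, N3, N5, C4, C9 and back to N7, with N3 in the middle of the three nitrogens. C9-C4 drops to a single bond, and N7-N3 drops to a single bond as well. C4 keeps its carbonyl group, and the aryl ring stays on N7.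

That is what the drawing gives us. For numbers we turn to the calculation, and two conventions go up on the board. The setting, unless another is named: electronic energy, B3LYP-D3(BJ)/def2-SVP, the gas phase, with a barrier measured from the complex of the two partners. Bond orders are Wiberg bond orders in the IAO basis and charges are IAO charges.

With those in place, we put one finger on N7 and C9 and another on N5 and C4. The point at 1% of the stretch of the path in which the bonds change has an electronic energy at B3LYP-D3(BJ)/def2-SVP in the gas phase of 6.5 kcal/mol above the complex of the two partners, with 2.49 Å for N7-C9 (bond order 0.08), 2.80 Å for N5-C4 (0.03).

Where does the transition state lie? The transition state comes at 47% of the stretch of the path in which the bonds change. The optimised structure there has the carbonyl group on C4 s-cis, with its oxygen on the same side of its bond to C4 as the double bond C9-C4.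

How high does the energy stand at that point? In the calculation, the climb is a 15.7 kcal/mol barrier at B3LYP-D3(BJ)/def2-SVP in the gas phase, in electronic energy, above the complex of the two partners. Right beside it stands a 19.3 kcal/mol barrier at ωB97M-V/def2-TZVP//B3LYP-D3(BJ)/def2-SVP in the gas phase, in electronic energy, above the complex of the two partners.

Is this transition state early or late? Early or late is judged here by the bond orders: on average the two forming bonds have come 36% of their way at the transition state (early under 40%, late over 60%), which makes it early; the place on the way, in per cent of the stretch, is a second measure. The path runs in one stage.

We go back to the same four atoms, N7 and C9, N5 and C4. The point at 76% of the stretch of the path in which the bonds change has an electronic energy at B3LYP-D3(BJ)/def2-SVP in the gas phase of 3.2 kcal/mol above the complex of the two partners, with 1.63 Å for N7-C9 (bond order 0.82), 1.96 Å for N5-C4 (0.64). From the point at 76% of that stretch the energy has 20.7 kcal/mol yet to fall to the minimum at the product end of the path. The calculation assigns the step a -17.5 kcal/mol reaction energy at B3LYP-D3(BJ)/def2-SVP in the gas phase, in electronic energy, between the minima at the two ends of the path.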